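`[CuH:4]<-1<-2(<-[P](C)(C)CCC[P]1(C)C)<-[CH:1](=[CH2:2]2)Cn1c(/c([nH]c(/c1=C/c1ccc(cc1)OC)=O)=C/CCCCC)=O`

A: On the copper sit the phosphorus atoms of a chelate ring, the hydrogen H4, and the alkene C1-C2, held side-on. Here is the whole step: `[CuH:4]<-1<-2(<-[P](C)(C)CCC[P]1(C)C)<-[CH:1](=[CH2:2]2)Cn1c(/c([nH]c(/c1=C/c1ccc(cc1)OC)=O)=C/CCCCC)=O>>[Cu:4]<-1([CH2:2][CH2:1]Cn2c(/c([nH]c(=O)/c2=C/c2ccc(OC)cc2)=C/CCCCC)=O)<-[P](C)(CCC[P]1(C)C)C`

B: The ligands of Cu4 at the start include bis(dimethylphosphino)propane. The alkene is the interesting partner. C2 is a bare terminal methylene, while C1 carries a hydrogen and a methylene group that leads to a ring nitrogen.

A: And that ring?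

B: It is a ring of carbon and nitrogen with amide groups in it, and it bears a methoxyphenyl-substituted exocyclic alkene and a hexylidene group. Copper holds none of its atoms.

A: What kind of step do we have on the page, then?

B: In kind, the step is an insertion of an alkene into a copper-hydrogen bond that leaves copper on the end carbon.

A: Which atoms move, and which bonds are involved?

B: In the drawing C1-H4 forms, and Cu4-H4 and Cu4-C1 break. Both energies and geometries were produced by the neural network potential OrbMol v2; the potential was trained to reproduce ωB97M-V/def2-TZVPD, and geometries and energies carry a correction from a small network, which learned at that level from related steps but from none that leave copper on the end carbon.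

A: The alkene has ends that differ. Who picked the direction of addition?

B: The direction of addition was fixed by the drawing and not chosen by the calculation, and the direction with Cu4 on C1 is not covered here.

A: The ring carries further alkenes. Did either of them get a trial?

B: No other reactive group of the molecule was examined.

A: Which spin state applies to the copper complex?

B: The complex was treated as a singlet throughout.

A: Let us follow the shape, then. What happens to the hydrogen as it travels from copper to carbon?

B: Cu4-H4 is 1.60 Å in the first minimum and 1.61 Å in the transition state. At the transition state C1-H4 stands at 1.64 Å.

A: And how does the alkene sit on the copper over the same stretch?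

B: In the first minimum Cu4-C1 is 2.15 Å, at the transition state 2.12 Å. In the first minimum C1-C2 is 1.36 Å, at the transition state 1.42 Å.

A: What can you tell me about the second minimum?

B: Bond lengths at the end are not given, as too few were checked.

A: Then on to the energies. What does the path cross, and where does it finish?

B: Barriers count from the starting minimum, in gas-phase electronic energy. The path crosses a saddle point 8.8 kcal/mol above the start. The barrier rests on a single initial conformer. The step ends 17.2 kcal/mol below its start.

A: Is any term absent from those energies?

B: The electronic energies hold no zero-point energy, and a hydrogen moves in this step.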